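This case concerns the bonds that form and break as an aryl iodide, a coumarin bearing a sulfonyl group, meets a copper complex of bipyridine: `O=c1oc2cc[c:3]([I:4])cc2cc1S(=O)(=O)Cc1ccc(F)cc1.[Cu:1]<-1([N:2]2C(=O)CCC2)<-[n]2ccccc2-c2cccc[n]12>>[Cu:1]<-1([N:2]2CCCC2=O)([c:3]2ccc3c(cc(S(=O)(Cc4ccc(F)cc4)=O)c(=O)o3)c2)([I:4])<-[n]2ccccc2-c2cccc[n]21`. In the drawing Cu1-C3 and Cu1-I4 form, and C3-I4 breaks. The change drawn is an oxidative addition of an aryl halide to a neutral copper complex. In the coumarin, I4 sits on C3 of the benzene ring, and the lactone ring carries a sulfonyl group bonded to a fluorobenzyl group. Both energies and geometries were produced by a neural network potential, OrbMol v2. At the start Cu1 bears bipyridine and a deprotonated pyrrolidinone. An arrow in the drawing is a bond whose two electrons come from the ligand. At the start the two drawn molecules form a single complex, and the aryl halide is not yet bound to Cu1 at the start, and its approach is part of the climb.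

The forecaster was given the drawing, the kind of step, the method and a note on the starting form, and no number. The forecaster read Cu1 as a closed-shell centre, made strongly electron-rich by the neutral chelate and the anionic lactam nitrogen N2, though copper still resisted becoming trivalent. The withdrawing fused ring and sulfonyl group were taken to lower the carbon-iodine antibonding orbital, and the weak bond to iodine was thought to ease electron flow from Cu1 into it. The forecaster judged that the distant sulfone acted electronically alone, without hindering the reacting carbon. A concerted saddle point was pictured, fairly late given the reluctance of copper to oxidise, with Cu1-C3 almost formed and C3-I4 well stretched. The climb was thought to pay for bending the complex and for partial oxidation, starting from a stabilised minimum with the arene alongside the metal, and the electron-poor arene was counted as an offset. The end was pictured as a crowded trivalent copper species with a long bond to iodide, and the new bonds were judged unable to repay the broken bond and the cost of oxidation, leaving the step uphill.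

The calculation gives the geometry first. Cu1-C3 is 2.03 Å in the transition state and 1.90 Å in the second minimum. On Cu1-C3 at the transition state the forecaster named 1.98 Å, which is 0.05 Å too short. At the transition state C3-I4 comes to 2.43 Å; it is 2.09 Å in the first minimum and 3.03 Å in the second minimum. On C3-I4 at the saddle the forecaster offered 2.42 Å, which is 0.01 Å too short. Cu1-I4 runs from 2.52 Å in the transition state to 2.48 Å in the second minimum. The angle C3-Cu1-I4 is 63° at the transition state and 86° in the second minimum. At the transition state the angle N2-Cu1-C3 is 93°, in the second minimum 84°. At the saddle point Cu1-N2 is 1.97 Å, in the second minimum 1.90 Å.

The energies follow. OrbMol v2 aims to copy ωB97M-V/def2-TZVPD; a small network trained at that level on similar steps corrected its electronic energies. All three points were computed with paired spins, as a singlet. Energies are gas-phase electronic energy, counted from the first minimum. The step carries a barrier of 27.8 kcal/mol. The start is one located arrangement of the partners, in one conformer, which need not be the lowest. The guess for the barrier, 25.0 kcal/mol, came out 2.8 kcal/mol too low. The second minimum sits 23.2 kcal/mol above the first, which leaves 4.6 kcal/mol for the reverse step. The forecast of 9.0 kcal/mol for the end minus the start ended up 14.2 kcal/mol too low. Just this one step of the cycle was calculated. At the end of this step one nitrogen of the chelating ligand is held only loosely by copper.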